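Which bonds break when this ring gives up sulfur dioxide, and what stands on each side of the step?

Take the step as drawn: `O=[S@:4]1[CH2:7][C:6](Br)=[CH:8][CH2:9][O:5]1>>O=[S:4]=[O:5].Br[C:6](=[CH2:7])[CH:8]=[CH2:9]`.

The step drawn here, read from left to right, is a retro-hetero-Diels-Alder loss of sulfur dioxide from a sultine to a diene.

Start with the groups in the reactant, a ring of six atoms: S4, C7, C6, C8, C9 and O5. S4 is drawn as a stereocentre and carries a doubly bonded oxygen outside the ring. C7 is a methylene group between S4 and C6, and C9 is a methylene group between C8 and O5. Bromine sits on C6, and C8 bears one hydrogen. On the product side stand two molecules: sulfur dioxide, whose oxygens are O5 and the one S4 carried from the start, and the open-chain diene, a chain of four carbons from C7 to C9. C7-S4 breaks and C9-O5 breaks. C7-C6 rises to a double bond, C8-C9 rises to a double bond, and O5-S4 rises to a double bond, while C6-C8 drops to a single bond.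

The energies are electronic, in the gas phase; reaction energies are differences between the separate, relaxed molecules of the two sides; one set of geometries, optimised at B3LYP-D3(BJ)/def2-SVP, serves both levels.

For this step the calculation gives a reaction energy of 11.4 kcal/mol at M06-2X/def2-TZVP and of 9.0 kcal/mol at ωB97M-V/def2-TZVP, a shift of -2.4 kcal/mol.

In this class, with 326 steps counted, the same change of level shifts the reaction energy by -2.0 kcal/mol in the median, by -2.5 kcal/mol to -1.1 kcal/mol in eight of ten; among those counted, this step lies inside that span.

For a further step in this class, take 2.0 kcal/mol off the value at M06-2X/def2-TZVP, and the result estimates that step's reaction energy at ωB97M-V/def2-TZVP, give or take 0.9 kcal/mol, as far as that span reaches from the median; that margin is on the change of level alone.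

This step by the rule: 11.4 kcal/mol less 2.0 kcal/mol comes to 9.4 kcal/mol; the calculation at ωB97M-V/def2-TZVP has 9.0 kcal/mol; the two values lie 0.4 kcal/mol apart, inside the margin.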